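`O=c1o[cH:8][cH:4][cH:9][c:5]1F.O=[N+]([O-])c1ccc([C:2]#[CH:6])cc1`

What does the group on C2 do to the step that joins a fluorinated ring to an alkyne, and to each of the two bonds that this step makes?

The reaction as drawn for the 4-nitrophenyl member is `O=c1o[cH:8][cH:4][cH:9][c:5]1F.O=[N+]([O-])c1ccc([C:2]#[CH:6])cc1>>O=C1O[C@@H:8]2[CH:4]=[CH:9][C@@:5]1(F)[C:2](c1ccc([N+](=O)[O-])cc1)=[CH:6]2`. The ring is `O=c1o[cH:8][cH:4][cH:9][c:5]1F` in both members; it carries the fluorine on C5, and C8 is the ring carbon joined to the ring oxygen. The alkyne is `[CH:6]#[C:2]c1ccc([N+](=O)[O-])cc1` in the 4-nitrophenyl member and `[CH:6]#[C:2]C(C)(C)C` in the tert-butyl member. Of its two carbons, C2 carries the group and C6 carries a hydrogen. C5-C2 forms and C8-C6 forms, so C2 and C6 end up as a two-carbon link between C5 and C8.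

Where does the change sit? The 4-nitrophenyl group and the tert-butyl group both stand on C2, an atom that gains a bond in this step. Everything else in the two reactions is identical. Three things are open: how high the barrier is in each member, how far each new bond has come at the transition state, and where each member ends.

How high is the barrier? Energies are given in electronic energy at ωB97M-V/def2-TZVP//B3LYP-D3(BJ)/def2-SVP in the gas phase, unless something else is named, and a barrier is counted from the separated molecules. In the calculation, going from the tert-butyl member to the 4-nitrophenyl member lowers the barrier in electronic energy above the separated molecules at ωB97M-V/def2-TZVP//B3LYP-D3(BJ)/def2-SVP in the gas phase by 1.5 kcal/mol, from 22.1 kcal/mol to 20.6 kcal/mol.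

How far has the bond at the group's own atom come? By bond order is meant the Wiberg bond order in the IAO basis, by charge the IAO charge, at B3LYP-D3(BJ)/def2-SVP. For C5-C2, the calculation finds that the share of its change in bond order that C5-C2 has made at the transition state of the 4-nitrophenyl member, 17%, is smaller than that at the transition state of the tert-butyl member, 24%.

The other new bond, C8-C6, reaches the alkyne carbon that carries the hydrogen. Here the share of its change in bond order that C8-C6 has made at the transition state of the tert-butyl member, 41%, is smaller than that at the transition state of the 4-nitrophenyl member, 48%.

Which of the two bonds has come further within each member? At the transition state of the tert-butyl member, C5-C2 is less advanced than C8-C6, and C8-C6 is further along than C5-C2 at the transition state of the 4-nitrophenyl member.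

Where on the path do these saddle points stand? The transition state is early in both members.

What charges sit on the reacting atoms? The optimised structures have C5 with a charge of 0.21 e at the transition state of the tert-butyl member and C5 with a charge of 0.23 e at the transition state of the 4-nitrophenyl member. At the alkyne carbon that carries the hydrogen, the charge on C6 at the transition state of the 4-nitrophenyl member, -0.20 e, is more positive than that at the transition state of the tert-butyl member, -0.23 e. For the two remaining atoms, the two members are about the same in the charge on C8 and the charge on C2, all at the transition state.

Where does the step end? In the computed products, the reaction energy in electronic energy between the separate, relaxed molecules of the two sides at ωB97M-V/def2-TZVP//B3LYP-D3(BJ)/def2-SVP in the gas phase for the tert-butyl member, -40.3 kcal/mol, and that for the 4-nitrophenyl member, -39.5 kcal/mol, are about the same.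

And how do the two barriers stand with the method that gave the geometries? There, the barrier in electronic energy above the separated molecules at B3LYP-D3(BJ)/def2-SVP in the gas phase for the tert-butyl member, 16.1 kcal/mol, is higher than that for the 4-nitrophenyl member, 13.7 kcal/mol.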